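`CC(=O)[C:8]#[N+:5][O-:6].CC[C:2](C(F)(F)F)=[O:7]`

How do I work through this step from the drawing alone, from the bonds to the barrier?

Start with the ring of five atoms in which the bonds change: C8, N5, O6, C2 and O7. The step as drawn is `CC(=O)[C:8]#[N+:5][O-:6].CC[C:2](C(F)(F)F)=[O:7]>>CC[C@@:2]1(C(F)(F)F)[O:6][N:5]=[C:8](C(C)=O)[O:7]1`. The step drawn here, read from left to right, is a 1,3-dipolar cycloaddition of a nitrile oxide to a carbonyl group. Partner A is `CC(=O)[C:8]#[N+:5][O-:6]`, which bears N5, O6 and C8, and partner B is `CC[C:2](=[O:7])C(F)(F)F`, which bears C2 and O7.

Now read the two sides atom by atom. In partner A, C8 carries the acetyl group and is triple-bonded to N5, and N5 carries O6. N5 bears a formal positive charge and O6 a formal negative one. In partner B, C2 carries an ethyl group and a trifluoromethyl group and is double-bonded to O7. On the right of the arrow, C8 is bonded to O7, O6 is bonded to C2, and the five atoms form a closed ring. Two bonds form, then: C8-O7 and O6-C2. O7-C2 drops to a single bond. C8-N5 is drawn triple on the left and double on the right. N5 and O6 stay joined in the drawing, and both formal charges are gone.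

How long are the two new bonds at the transition state? The optimised structure, a saddle point with a single imaginary frequency of 381i cm-1, has lengths of 1.97 Å for C8-O7 and 2.09 Å for O6-C2 at the transition state.

For the next questions, by bond order is meant the Wiberg bond order in the IAO basis, by charge the IAO charge, at B3LYP-D3(BJ)/def2-SVP. Which of the two new bonds has come further? C8-O7 has made 30% of its change in bond order at the transition state, and O6-C2 has made 32% of its change in bond order. At the transition state, O6-C2 and C8-O7 are about equally far along.

What of the bonds already present in the drawing? The saddle point has a bond order of 2.10 for C8-N5 at the transition state, a bond order of 1.54 for O7-C2 and a bond order of 1.37 for N5-O6. Where does this structure lie between the two ends of the path? This is an early transition state, and the path has a single stage.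

Which partner gives electrons? Partner A has given up 0.10 e of charge at the transition state, and partner B has taken up 0.10 e of charge at the transition state. And how do the frontier orbitals of the two partners compare? The gap from the HOMO of partner B to the LUMO of partner A at B3LYP-D3(BJ)/def2-SVP, 5.5 eV, is smaller than the gap from the HOMO of partner A to the LUMO of partner B at B3LYP-D3(BJ)/def2-SVP, 6.0 eV.

That brings us to the energies. For these, unless something else is named, barriers are counted from the separated molecules and given in free energy (harmonic, 1 atm), in the gas phase, at ωB97M-V/def2-TZVP//B3LYP-D3(BJ)/def2-SVP. How high is the climb? The calculation gives a 24.4 kcal/mol barrier in free energy (harmonic, 1 atm) above the separated molecules at ωB97M-V/def2-TZVP//B3LYP-D3(BJ)/def2-SVP in the gas phase. Where does the step end? In the computed profile, it ends with a reaction energy that comes to -25.1 kcal/mol in free energy (harmonic, 1 atm) between the separate, relaxed molecules of the two sides at ωB97M-V/def2-TZVP//B3LYP-D3(BJ)/def2-SVP in the gas phase.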